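Look at what sits around the reacting atoms in `C/[N:6]=[CH:4]/[O:3][C:5](=O)C1CC1>>C[N:6]([CH:4]=[O:3])[C:5](=O)C1CC1`. N6 carries a methyl group, C4 a single hydrogen, and C5 is a carbonyl carbon bearing a cyclopropyl group. The step drawn here, read from left to right, is a Mumm rearrangement.

What is the molecule on the left? It is an imidate whose oxygen carries the acyl group: N6 is double-bonded to C4, C4 is single-bonded to O3, and O3 is bonded to C5. And on the right? You have an imide, in which N6 holds three carbons: the methyl carbon, C4, now a formyl carbon, and C5. Which bonds are new and which are gone? N6-C5 is the new bond, and O3-C5 is lost. C4-O3 rises to a double bond, and C4-N6 drops to a single bond.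

A reaction energy is the difference between the reactant and the product, each at its lowest located minimum; one set of geometries, optimised at B3LYP-D3(BJ)/def2-SVP, serves both levels; the comparison is of electronic energies in the gas phase. For this step the calculation gives a reaction energy of -22.0 kcal/mol at B3LYP-D3(BJ)/def2-SVP and of -19.3 kcal/mol at ωB97M-V/def2-TZVP: a shift of +2.7 kcal/mol. In this class, with 147 steps counted, the median shift is +2.3 kcal/mol, with eight of ten between +1.5 kcal/mol and +3.1 kcal/mol; among those counted, this step lies inside that span. On a further step of the class, the reaction energy at ωB97M-V/def2-TZVP is estimated as the one at B3LYP-D3(BJ)/def2-SVP plus 2.3 kcal/mol, allowing 0.8 kcal/mol (how far the span above reaches from its median); the margin is on the shift between the two levels alone, not on how accurate either level is. Worked on this step, -22.0 kcal/mol plus 2.3 kcal/mol makes -19.7 kcal/mol, where ωB97M-V/def2-TZVP gives -19.3 kcal/mol, a gap of 0.4 kcal/mol, inside the margin.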